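Put yourself where the forecaster stood. It could see the structures, the bonds that change, the level, the medium and the question asked; it could see no number of the calculation. You get the same drawing: `COC(=O)[C@H]1[C@H](N(C)C)[C@H:5]2[CH:9]=[N:1][C@@H:4]1[N:2]=[N:7]2>>COC(=O)[C@H]1[C@H](N(C)C)[CH:5]=[CH:9][N:1]=[CH:4]1.[N:7]#[N:2]`. The step drawn here, read from left to right, is a retro-Diels-Alder loss of dinitrogen from the bicyclic adduct of an azine and an alkene.

What can you read off it? The bicycle has two bridgehead carbons, C5 and C4. Three bridges join them: N7 and N2 with a nitrogen-nitrogen double bond, C9 and N1 with a carbon-nitrogen double bond, and two saturated carbons. The saturated carbon on C4 carries the ester group, and the one on C5 carries the dimethylamino group. Two bonds must break, C5-N7 and N2-C4, and N7 and N2 leave as dinitrogen. What stays behind is a six-membered ring. Inside it C5-C9 rises to a double bond, C4-N1 rises to a double bond and N1-C9 drops to a single bond. N7-N2 rises to a triple bond.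

How did the forecaster reason from there? The forecaster reasoned that the loss of dinitrogen and the new conjugation in the ring should make the step strongly downhill. It concluded that the transition state should be early, with the breaking bonds only modestly stretched. The forecaster judged that the two bonds need not stretch equally. It reasoned that the lone pair on N1 could stabilise character developing at C4. It expected C9 to give C5 allylic-type help. It expected N2-C4 to be the longer of the two at the transition state, with C5-N7 lagging. On the barrier, the forecaster thought that the nitrogen bridge needed only to become a triple bond. The forecaster concluded that the loss of dinitrogen should be easy. It guessed one value for the barrier and one for each of the two lengths.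

Now to the calculation. The saddle point it locates has a single imaginary frequency of 501i cm-1, and the path has a single stage. Look at the nitrogen on C5. The path sets out with C5-N7 measuring 1.51 Å at the reactant end of the path and arrives at C5-N7 measuring 1.86 Å at the transition state. The forecast of 1.95 Å for C5-N7 was 0.09 Å too long, which counts as a hit. Over at C4 you find N2-C4 measuring 1.51 Å at the reactant end of the path and then N2-C4 measuring 1.79 Å at the transition state. The forecast of 2.15 Å for N2-C4 was 0.36 Å too long. Set the two next to each other: C5-N7 at the transition state, 1.86 Å, is longer than N2-C4, 1.79 Å. The blind forecast that N2-C4 would be the longer of the two does not hold. Turn to the motion across the saddle. Of the stretching of the two breaking bonds in the imaginary mode, C5-N7 makes up 56%, and of the stretching of the two breaking bonds in the imaginary mode, N2-C4 makes up 44%.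

The bond orders are of Wiberg's kind, in the IAO basis and the charges are IAO charges, at B3LYP-D3(BJ)/def2-SVP. How far, then, have the bonds come? The bond order of C5-N7 at the transition state, 0.56, and that of N2-C4, 0.59, are about the same. The remaining bonds of the reaction carry a bond order of 1.25 for C5-C9 at the transition state, a bond order of 1.27 for C4-N1 and a bond order of 2.34 for N7-N2. C5-N7 has made 40% of its change in bond order, and N2-C4 has made 37% of its change in bond order. On average the two breaking bonds stand at 38% of their change in bond order. The blind forecast that the transition state would be early holds: the transition state is early. At the transition state, C5-N7 and N2-C4 are about equally far along, and along the path C5-N7 and N2-C4 change together.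

Now the energy. What follows is free energy (low modes after Grimme, 1 atm) at ωB97M-V/def2-TZVP on geometries from B3LYP-D3(BJ)/def2-SVP in the gas phase wherever nothing else is named, with each barrier counted from the minimum at the reactant end of the path. Between its two ends the step comes to a reaction energy of -40.1 kcal/mol in free energy (low modes after Grimme, 1 atm) between the minima at the two ends of the path at ωB97M-V/def2-TZVP//B3LYP-D3(BJ)/def2-SVP in the gas phase. And how high is the pass on the way? Keeping the structures of the saddle point and of the minima on both sides as B3LYP-D3(BJ)/def2-SVP gave them, the barrier in free energy (low modes after Grimme, 1 atm) above the minimum at the reactant end of the path in the gas phase is 5.2 kcal/mol at B3LYP-D3(BJ)/def2-SVP, 8.1 kcal/mol at M06-2X/6-31G(d), 7.2 kcal/mol at M06-2X/def2-TZVP, 7.7 kcal/mol at PBE0-D3(BJ)/def2-TZVP and 8.7 kcal/mol at ωB97M-V/def2-TZVP. The blind forecast of 18.0 kcal/mol for the barrier in free energy (low modes after Grimme, 1 atm) above the minimum at the reactant end of the path at ωB97M-V/def2-TZVP//B3LYP-D3(BJ)/def2-SVP in the gas phase was 9.3 kcal/mol too high.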